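What happens along the step `CCC[C:4]1(CCC)[N:3]=[N:7][CH2:6][S:5]1>>CCC[C-:4](CCC)[S+:5]=[CH2:6].[N:3]#[N:7]`, which bonds change, and how high is its barrier?

The answer starts from the ring. C4 carries two propyl groups and is bonded to N3 and S5. C6 is a bare methylene group between S5 and N7. N3 and N7 are joined by a double bond, and the ring as drawn has five atoms. S5 stands next to both C4 and C6. Two bonds break in the drawing, C6-N7 and N3-C4, and dinitrogen leaves the ring.

The step drawn here, read from left to right, is a loss of dinitrogen from a 2,5-dihydro-1,3,4-thiadiazole to a reactive thiocarbonyl ylide, which goes on to a thiirane in the Barton-Kellogg olefination.

From these structures one would expect the two carbon-nitrogen bonds to differ. The forecaster reasoned that N3-C4 would be the weaker bond at the quaternary ring carbon C4. It argued that C6-N7 would be shorter and stronger at the bare methylene. The forecaster expected N3-C4 to lengthen first and C6-N7 to lag. The ring should then open at one end while the other end would stay bonded to the departing nitrogen. Beyond the transition state C6-N7 would give way in a second phase, which the forecaster pictured as a path in two stages. The forecaster reasoned that the substituted carbon C4 would lower the barrier. It judged that the transition state should lie midway for N3-C4 and short of that for C6-N7, and it judged that position central.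

Now the calculation. Unless something else is named, an energy here is an electronic energy at B3LYP-D3(BJ)/def2-SVP in the gas phase, and a barrier is counted from the minimum at the reactant end of the path. Throughout, by bond order is meant the Wiberg bond order in the IAO basis.

Where does the transition state lie? The transition state lies at 42% of the stretch of the path in which the bonds change. The saddle point is the place to look at C6-N7 and N3-C4, and at 42% of the stretch of the path in which the bonds change the electronic energy at B3LYP-D3(BJ)/def2-SVP in the gas phase is 28.9 kcal/mol above the minimum at the reactant end of the path, with C6-N7 at 2.01 Å (bond order 0.48), N3-C4 at 2.04 Å (0.44).

The climb comes out as a 32.1 kcal/mol barrier in electronic energy above the minimum at the reactant end of the path at ωB97M-V/def2-TZVP//B3LYP-D3(BJ)/def2-SVP in the gas phase. Beside it stands a 28.9 kcal/mol barrier in electronic energy above the minimum at the reactant end of the path at B3LYP-D3(BJ)/def2-SVP in the gas phase. The blind forecast of 27.0 kcal/mol for the barrier in electronic energy above the minimum at the reactant end of the path at B3LYP-D3(BJ)/def2-SVP in the gas phase lies 1.9 kcal/mol under the calculated value and counts as a hit. Regarding the place of the saddle point on the way, the blind forecast that the transition state would be central holds: the two breaking bonds have made 54% of their change in bond order at the transition state, on average: by that measure (under 40% early, over 60% late) it is central; where it lies on the way, in per cent of the stretch, is another measure.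

Do the two bonds change together or one after the other? N3-C4 and C6-N7 are about equally far along at the transition state. For the two bonds separately, N3-C4 reaches half of its change at 38% of the stretch of the path in which the bonds change, and C6-N7 reaches half of its change at 40% of that stretch. The blind forecast that N3-C4 would change before C6-N7 along the path stays open: the calculation does not settle it. As for the shape of the path, the forecast that the path would run in two stages does not hold: along the path the bonds change in one stage.

Past the transition state, C6-N7 and N3-C4 are again the bonds to look at, and at 76% of the stretch of the path in which the bonds change the electronic energy at B3LYP-D3(BJ)/def2-SVP in the gas phase is 20.1 kcal/mol above the minimum at the reactant end of the path, with C6-N7 at 2.49 Å (bond order 0.14), N3-C4 at 2.40 Å (0.13). At 76% of that stretch the path is not yet at its end: the energy there lies 10.6 kcal/mol above the minimum at the product end of the path. The calculation gives a reaction energy in electronic energy between the minima at the two ends of the path at B3LYP-D3(BJ)/def2-SVP in the gas phase that comes to 9.5 kcal/mol. This step's reaction energy is better taken from ωB97M-V/def2-TZVP, which on the same geometries gives +5.7 kcal/mol.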